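`C[C:4](C)=[N+:7]=[N-:9].CS(=O)(=O)[C:6](C)=[CH2:2]>>CS(=O)(=O)[C@:6]1(C)[C:4](C)(C)[N:7]=[N:9][CH2:2]1`

`C[C:4](C)=[N+:7]=[N-:9].C[C:6](C)=[CH2:2]>>C[C:4]1(C)[N:7]=[N:9][CH2:2][C:6]1(C)C`

One class holds both reactions shown: taken from left to right as drawn, either one is a 1,3-dipolar cycloaddition of a diazo compound to an alkene.

Single change: C6 holds a methylsulfonyl group in the methylsulfonyl member and a methyl group in the methyl member. Left-hand side, both reactions: two molecules. One is the diazo compound, a chain C4, N7, N9 with two methyl groups on C4, a plus charge on N7 and a minus charge on N9. The other is the alkene, with a double bond between C6 and C2; C2 is the methylene end, and C6 carries one methyl group besides the varied group. Right-hand side: one molecule, a five-membered ring running C4, N7, N9, C2, C6. New in it are two bonds: C4-C6 forms and N9-C2 forms. Two double bonds are gone: C4-N7 drops to a single bond, and C6-C2 drops to a single bond. Gone too are the formal charges on N7 and N9. Note for later: the varied group sits directly on C6, an atom whose bonds change, on both sides. On the left that is the alkene carbon, on the right the ring carbon joined to C4 and C2, and in the methylsulfonyl member sulfur is the atom bonded to C6.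

Structures are not part of the comparison: reactants and products are those of B3LYP-D3(BJ)/def2-SVP, and so are the harmonic frequencies; only the kind of energy changes; level and medium stay B3LYP-D3(BJ)/def2-SVP and the gas phase; right-hand side less left-hand side, taken between the separate, relaxed molecules of the two sides: that is either member's reaction energy; which member has the lower, that is the more negative, reaction energy is said only for differences above 1.0 kcal/mol; the conditions behind a free energy are an ideal gas at 1 atm for each molecule, and 298.15 K; both reactions join two molecules into one; the entropy lost with the free motion of two molecules enters only the free energy, with a plus sign.

The reaction energies in electronic energy are -36.0 kcal/mol (the methylsulfonyl member) and -31.2 kcal/mol (the methyl member); the difference comes to 4.8 kcal/mol, and the lower value belongs to the methylsulfonyl member.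

The methylsulfonyl member has a reaction energy of -15.7 kcal/mol in free energy, the methyl member one of -11.9 kcal/mol: the methylsulfonyl member is lower in reaction energy by 3.8 kcal/mol.

Subtracting the methylsulfonyl member's reaction energy from the methyl member's gives the energy of a formal exchange: the methyl member's reaction forwards, the methylsulfonyl member's backwards.

From electronic energy to free energy, +20.3 kcal/mol is the shift of the methylsulfonyl member's reaction energy and +19.3 kcal/mol that of the methyl member's: the difference goes from +4.8 kcal/mol to +3.8 kcal/mol, a change of 1.0 kcal/mol.

The count for this class covers 132 pairs built from 150 reactions: the median shift of a reaction energy is 17.9 kcal/mol in size, the median change of a difference 0.4 kcal/mol; eight in ten differences change by 0.8 kcal/mol or less; 92 pairs can be ranked in electronic energy, and in free energy the ranking is unchanged in 81, reversed in none and lost, as too close, in 11; this pair was itself counted.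

In the case of one more pair from this class, the difference in electronic energy serves as the estimate in free energy, to within 0.8 kcal/mol eight times out of ten; of the 92 ranked pairs the ranking survives in 81; single reaction energies are shifted at least twice as much, 17.9 kcal/mol against 0.4 kcal/mol in the median; the counts compare one setting with the other and give no verdict on the harmonic treatment.

The rule, applied to this pair, misses by 1.0 kcal/mol, outside the 0.8 kcal/mol allowed; and the methylsulfonyl member keeps the lower reaction energy from electronic energy to free energy.

How often such an estimate holds was counted on some computed cases of the class; for further cases it may hold less often.

On the same geometries the more reliable ωB97M-V/def2-TZVP gives electronic reaction energies of -40.6 kcal/mol for the methylsulfonyl member and -39.2 kcal/mol for the methyl member. In free energy, by the same corrections as above, they become -20.3 kcal/mol for the methylsulfonyl member and -19.9 kcal/mol for the methyl member, so there the two reaction energies are too close to rank.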